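A: Here is the step as drawn: `c1([cH:4][cH:5][c:2](-c2nc(Cc3c4ccccc4[nH]c3)on2)o1)-c1ccc(cc1)OCCC.[C:8](F)(F)F>>c1cc2[nH]cc(Cc3onc(n3)[C:2]3OC(c4ccc(OCCC)cc4)=[CH:4][C@H:5]3[C:8](F)(F)F)c2cc1`. The forecaster thought that the highly reactive, electrophilic trifluoromethyl radical would attack a carbon of the furan ring.

B: How do you class it?

A: What happens here is an addition of a small carbon radical to a ring carbon of a five-membered aromatic ring.

B: What can be read off the drawing?

A: C5 bears a hydrogen and lies between C2 and C4 in the furan ring. C2 bears the ring oxygen and the oxadiazole ring. In the product C5 carries the trifluoromethyl group, C2 is the radical centre, and both C5-C2 and C4-C5 are drawn as single bonds.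

B: How high did the barrier look from there?

A: The forecaster thought the addition would leave a radical on C2 stabilised by the ring oxygen and the oxadiazole. It argued that the para-alkoxyphenyl donor would favour charge transfer from the ring to the radical. It reasoned that attack at a beta position would be less favourable than attack at an alpha carbon. It expected the loss of the furan's pi system to count against the step as well. It argued that C5 would suffer from sitting next to the electron-withdrawing carbon that bears the oxadiazole. It expected the transition state to lie above the separated reactants.

B: And the forming bond?

A: The forecaster reasoned that so reactive a radical in an exothermic step would give an early transition state with a long forming bond. It thought the penalty at the beta site would tighten that distance slightly.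

B: What energies do we have to set against that?

A: Gas-phase electronic energy is meant, counted from the isolated molecules. The origin of both geometries and energies is OrbMol v2 (a neural network potential).

B: How large is the barrier?

A: The computation yields a barrier of 2.4 kcal/mol. The blind forecast of 5.0 kcal/mol for the barrier lay 2.6 kcal/mol too high. The barrier belongs to one starting conformer.

B: And the step as a whole?

A: Its balance comes out as a reaction energy of -30.0 kcal/mol between the separate, relaxed molecules of the two sides.

B: What do the ring bonds look like?

A: The reactant has C5-C2 of length 1.36 Å in the path's first minimum and C4-C5 at 1.42 Å at the reactant end of the path. The saddle point shows C5-C2 at 1.38 Å in the transition structure and C4-C5 at 1.44 Å in the transition state. The product has a C5-C2 length of 1.50 Å at the path's product end, C4-C5 at 1.51 Å in the path's last minimum and C5-C8 at 1.53 Å at the path's end.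

B: And the new bond at the transition state?

A: The computed structure shows C5-C8 at 2.27 Å at the saddle point. The guess of 2.27 Å for C5-C8 was right to the printed digit. The potential was built to copy ωB97M-V/def2-TZVPD. The energy of the separated reactants was raised by four tenths of a kcal/mol, a shift fitted to DFT on similar steps.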